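In `CC(C)O[C@@H:2]1[CH2:9][C:1](=O)[CH2:3]1>>CC(C)O[CH:2]=[CH2:3].O=[C:1]=[CH2:9]`, what becomes of the ring bonds C9-C2, C3-C1, C9-C1 and C2-C3, and what barrier does the step carry?

As drawn, from left to right, this step is a [2+2] cycloreversion of a cyclobutanone to a ketene and an alkene.

The reactant `CC(C)O[CH:2]1[CH2:9][C:1](=O)[CH2:3]1` is a four-membered ring ketone. C1 bears the carbonyl oxygen, C9 and C3 are the methylene carbons on either side of it, and C2, between those two, bears one hydrogen and an isopropoxy group through its oxygen. C9-C2 breaks and C3-C1 breaks, which parts the ring into two molecules. C9-C1 rises to a double bond, giving the ketene `C=C=O`. C2-C3 rises to a double bond, giving the isopropyl vinyl ether `[CH2:3]=[CH:2]OC(C)C`, with the isopropoxy group on the alkene carbon C2 and C3 as its methylene end.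

Counted from the reactant at its lowest located minimum: electronic energies, gas phase, geometries from B3LYP-D3(BJ)/def2-SVP throughout. Between M06-2X/def2-TZVP and ωB97M-V/def2-TZVP this step's barrier moves by +1.8 kcal/mol: from 42.1 kcal/mol to 43.9 kcal/mol. That move has a median of +2.2 kcal/mol in its class (44 steps computed alike) and runs from +1.9 kcal/mol to +3.2 kcal/mol in eight of ten: this step lies under the lower end of that span. The barrier at M06-2X/def2-TZVP with the class's median added came within 1.0 kcal/mol of the barrier at ωB97M-V/def2-TZVP in eight of ten or more of these steps: allow for as much on a next step of the class. If nothing is added, this step's barrier at M06-2X/def2-TZVP is 1.8 kcal/mol off the one at ωB97M-V/def2-TZVP; the class's median added gives a sum of 44.3 kcal/mol, 0.4 kcal/mol away: within the allowance; the allowance is the greater distance from the median to an end of the span, so a step past the end nearer the median may still lie within it. This step belongs to the 44 steps counted.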